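`C[C:8](=[CH2:2])[O:3][CH2:5]/[CH:9]=[CH:7]/C1CC1`

Notes to self on this one. The ring of atoms where the bonds change has six members, running C2, C8, O3, C5, C9, C7, and at the saddle point this ring is a boat. The reactant is the ether `C[C:8](=[CH2:2])[O:3][CH2:5]/[CH:9]=[CH:7]/C1CC1`. O3 links two carbon arms. On one side stands C8, which carries a methyl group and is double-bonded to C2, a methylene end. On the other side stands C5, a methylene carbon attached to C9, and C9 is double-bonded to C7. C9 and C7 each hold one hydrogen, C7 also carries the cyclopropyl group, and the double bond is drawn trans, with C5 and the cyclopropyl group on opposite sides. That substituent is a ring of three carbons, and it stays intact on both sides of the arrow. So the reacting atoms have only two substituents next to them: the methyl group on C8 and the cyclopropyl group on C7.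

Now the changes. C2-C7 forms, joining the two ends of the six-atom chain, and O3-C5 breaks. C8-O3 rises to a double bond, C5-C9 rises to a double bond, C2-C8 drops to a single bond and C9-C7 drops to a single bond.

The product is the open-chain ketone `C[C:8]([CH2:2][C@@H:7](C1CC1)[CH:9]=[CH2:5])=[O:3]`, an isomer of the reactant. The methyl group is still on C8, which is now the carbonyl carbon with O3. C2 is a methylene bridge between C8 and C7. C7 is a stereocentre bearing hydrogen, the cyclopropyl group, C2 and C9. C9 and C5 make up a terminal alkene, with C5 as its methylene end.

For this reaction's class there is a card, counted over 42 reactions that we computed ourselves; as drawn, each is a Claisen-type [3,3]-sigmatropic rearrangement of an allyl vinyl or allyl aryl ether, sulfide or amine, and each has a path that joins its two ends; all of them are computed here along the path that passes through a boat-shaped saddle point, start from a 2,6-disubstituted allyl vinyl ether, and vary in the (E) group on the end carbon of the allyl part, with a methyl group on the oxygen-bearing vinyl carbon. Energies are electronic energies at ωB97M-V/def2-TZVP//B3LYP-D3(BJ)/def2-SVP in the gas phase; a barrier counts from the minimum at the reactant end of the path. Eight of ten barriers of the card lie between 33.7 kcal/mol and 35.5 kcal/mol; the median is 34.9 kcal/mol. How far such an estimate carries, the members show: left out in turn and given the median of the others, they are missed by 0.5 kcal/mol on the mean; for 98% of them the estimate lies within two kcal/mol. Left out in its turn, this reaction is given 35.0 kcal/mol. Computed for this reaction itself, the barrier is 34.8 kcal/mol. That lies inside the span of the card's middle eight tenths. The estimate missed by 0.2 kcal/mol, too high; that is smaller than the card's mean error of 0.5 kcal/mol. At the saddle point, C2-C7: between 2.38 Å and 2.45 Å in eight of ten of the card's reactions, 2.42 Å by the card's estimate, 2.44 Å in the calculation; O3-C5: between 1.93 Å and 2.02 Å in eight of ten of the card's reactions, 1.97 Å by the card's estimate, 2.01 Å in the calculation. By how far its bonds have changed, this is a central transition state.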